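I start with the drawing: `F/[CH:4]=[C:1](c1ccccc1)/[CH:9]=[CH:2]\[CH:11]=[CH:8]/[CH3:3]`. I read it atom by atom. C3 is a methyl carbon at the end of the chain, and H3 is one of its hydrogens. C8 is its only carbon neighbour. From C8 the chain runs through C11 and C2 to C9. C9 carries one hydrogen and is joined to C1. C1 bears the phenyl group. C4 is double-bonded to C1 and bears the fluorine. I count three double bonds along the chain: C8-C11, C2-C9 and C1-C4. H3 is the hydrogen that moves. I see two carbons that can take it.

The one-five road is this: `F/C=C(c1ccccc1)/[CH:9]=[CH:2]\[CH:11]=[CH:8]/[CH3:3]>>F/C=C(\c1ccccc1)[CH2:9]/[CH:2]=[CH:11]\[CH:8]=[CH2:3]`. H3-C3 breaks and H3-C9 forms. C3-C8 rises to a double bond. C8-C11 drops to a single bond. C11-C2 rises to a double bond. C2-C9 drops to a single bond. C9 ends as a saturated carbon between C1 and C2. The alkene with the fluorine stays as drawn.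

The one-seven road is this: `F/[CH:4]=[C:1](c1ccccc1)/[CH:9]=[CH:2]\[CH:11]=[CH:8]/[CH3:3]>>F[CH2:4]/[C:1](c1ccccc1)=[CH:9]\[CH:2]=[CH:11]/[CH:8]=[CH2:3]`. H3-C3 breaks here too, and H3-C4 forms. The change now runs the whole length of the chain. C1-C4 drops to a single bond and C9-C1 rises to a double bond. C2-C9 drops to a single bond and C11-C2 rises to a double bond. C8-C11 drops to a single bond and C3-C8 rises to a double bond. C4 ends as a fluoromethyl carbon on C1. The three double bonds of this product stand in an unbroken alternating row. Both roads leave from one structure and take H3 off one carbon. They differ in the carbon that receives it.

What should that difference do? The forecaster reasoned that the one-five shift would split the delocalization of the chain in two. It pictured a tight transition state for that shift. It thought that the developing product would give little help. The forecaster reasoned that the one-seven shift would keep a conjugated triene in the product. It pictured a loose helical transition state for that shift. Fluorine on C4 should not obstruct the approach. The forecaster expected that the one-seven path would have the lower barrier, and it guessed a size for the gap.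

Energies enter now: unless something else is named, an energy here is an electronic energy at ωB97M-V/def2-TZVP on geometries from B3LYP-D3(BJ)/def2-SVP in the gas phase, and a barrier is counted from the reactant at its lowest located minimum. On the ordering of the two barriers: the blind forecast that the one-seven hydrogen shift to ZZ-triene path would have the lower barrier holds: the barrier in electronic energy above the reactant at its lowest located minimum at ωB97M-V/def2-TZVP//B3LYP-D3(BJ)/def2-SVP in the gas phase on the one-five hydrogen shift to ZZ-triene path, 40.6 kcal/mol, is higher than that on the one-seven hydrogen shift to ZZ-triene path, 29.4 kcal/mol. The blind forecast of 8.0 kcal/mol for the gap by which the one-seven hydrogen shift to ZZ-triene path would lie below the other, both barriers taken in electronic energy above the reactant at its lowest located minimum at ωB97M-V/def2-TZVP//B3LYP-D3(BJ)/def2-SVP in the gas phase, came out 3.2 kcal/mol too small.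

I go to the saddle points next. Bond orders are Wiberg bond orders in the IAO basis and charges are IAO charges, at B3LYP-D3(BJ)/def2-SVP. I take the one-five transition state. H3-C9 has covered 48% of the way to its product bond order at the transition state of the one-five hydrogen shift to ZZ-triene path. H3-C3 and H3-C9 are about equally far along at the transition state of the one-five hydrogen shift to ZZ-triene path. I turn to the one-seven transition state. H3-C4 has covered 50% of the way to its product bond order at the transition state of the one-seven hydrogen shift to ZZ-triene path. H3-C3 and H3-C4 are about equally far along at the transition state of the one-seven hydrogen shift to ZZ-triene path. I place both saddle points on their paths: the transition state is central in both paths.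

Now I commit to the comparison of the two roads. The one-seven hydrogen shift to ZZ-triene path is favoured over the one-five hydrogen shift to ZZ-triene path, of the paths computed. In the calculation, the barrier in electronic energy above the reactant at its lowest located minimum at ωB97M-V/def2-TZVP//B3LYP-D3(BJ)/def2-SVP in the gas phase of the one-seven hydrogen shift to ZZ-triene path lies 11.2 kcal/mol below that of the one-five hydrogen shift to ZZ-triene path.

I look at the departing end of the moving hydrogen. The two paths are about the same in the share of its change in bond order that H3-C3 has made, the charge on H3 and the charge on C3, all at the transition state. I look at the receiving end. The one-five saddle point has a charge of -0.20 e on C9 at the transition state of the one-five hydrogen shift to ZZ-triene path. The one-seven saddle point has a charge of 0.10 e on C4 at the transition state of the one-seven hydrogen shift to ZZ-triene path.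

I check the two products against the start. The calculation assigns a reaction energy on the one-five hydrogen shift to ZZ-triene path of 2.6 kcal/mol in electronic energy between the separate, relaxed molecules of the two sides at ωB97M-V/def2-TZVP//B3LYP-D3(BJ)/def2-SVP in the gas phase. The second product comes with a reaction energy on the one-seven hydrogen shift to ZZ-triene path of 0.2 kcal/mol in electronic energy between the separate, relaxed molecules of the two sides at ωB97M-V/def2-TZVP//B3LYP-D3(BJ)/def2-SVP in the gas phase.

One comparison remains. The barrier in electronic energy above the reactant at its lowest located minimum at B3LYP-D3(BJ)/def2-SVP in the gas phase on the one-seven hydrogen shift to ZZ-triene path, 22.9 kcal/mol, is lower than that on the one-five hydrogen shift to ZZ-triene path, 38.3 kcal/mol.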